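In `C[CH2:7][OH:6].C/[N:2]=[CH:9]/c1ccc(F)cc1>>C[CH:7]=[O:6].C[NH:2][CH2:9]c1ccc(F)cc1` the bonds to be made are H7-C9 and H6-N2, and the bonds to be broken are H7-C7 and O6-H6. As drawn, from left to right, this step is an uncatalysed transfer of two hydrogens from an alcohol to an imine. Read from the structures, the alcohol gives up two hydrogens from neighbouring atoms: H7 is bonded to C7, the carbon that bears the oxygen, and H6 is bonded to O6. The imine receives them across its double bond: H7 goes to C9, the carbon that bears the fluorophenyl ring, and H6 goes to N2, which carries the methyl group. In the same step, C7-O6 rises to a double bond and C9-N2 drops to a single bond. The alcohol thus leaves as an aldehyde and the imine as a secondary amine.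

Three things are open. How high is the saddle point that connects these two pairs of molecules? From which starting point is that height counted? How far does the number depend on the method that evaluates the energy on fixed geometries?

The setting, unless another is named: electronic energy, ωB97M-V/def2-TZVP//B3LYP-D3(BJ)/def2-SVP, the gas phase, with a barrier measured from the separated molecules. The step then carries a barrier of 29.8 kcal/mol at ωB97M-V/def2-TZVP//B3LYP-D3(BJ)/def2-SVP in the gas phase, in electronic energy, above the separated molecules. That count starts from two molecules apart from each other. The reactant end of the path is a different place: there the two partners lie together in a minimum of its own. The same saddle point then stands at a barrier of 38.4 kcal/mol at ωB97M-V/def2-TZVP//B3LYP-D3(BJ)/def2-SVP in the gas phase, in electronic energy, above the complex of the two partners. What separates the two zeros at the level of the geometry itself? Counted from the complex of the two partners the barrier in electronic energy at B3LYP-D3(BJ)/def2-SVP in the gas phase is 14.0 kcal/mol higher than counted from the separated molecules. One caution: in a basis of this size each partner borrows the other's basis functions once the two are close, which lowers the complex and the transition state by a few kcal/mol against the separated molecules (basis-set superposition).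

The next question concerns the method. Now the geometries stay fixed and the energy evaluation alone changes. On the geometries optimised at B3LYP-D3(BJ)/def2-SVP, the saddle point's and those of the minima on both sides, the barrier in electronic energy above the separated molecules in the gas phase comes to 19.9 kcal/mol at B3LYP-D3(BJ)/def2-SVP, 24.7 kcal/mol at B3LYP-D3(BJ)/def2-TZVP, 29.6 kcal/mol at M06-2X/6-311+G(d,p), 27.8 kcal/mol at ωB97X-D/def2-TZVP and 29.8 kcal/mol at ωB97M-V/def2-TZVP. Each of these values can also be read as a shift against the level on which the geometries were optimised. In electronic energy in the gas phase, the change from B3LYP-D3(BJ)/def2-SVP to B3LYP-D3(BJ)/def2-TZVP//B3LYP-D3(BJ)/def2-SVP raises the barrier, counted from the separated molecules, by 4.8 kcal/mol. With a second functional, in electronic energy in the gas phase, the change from B3LYP-D3(BJ)/def2-SVP to M06-2X/6-311+G(d,p)//B3LYP-D3(BJ)/def2-SVP raises the barrier, counted from the separated molecules, by 9.7 kcal/mol. With a third functional, in electronic energy in the gas phase, the change from B3LYP-D3(BJ)/def2-SVP to ωB97X-D/def2-TZVP//B3LYP-D3(BJ)/def2-SVP raises the barrier, counted from the separated molecules, by 7.9 kcal/mol.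

How far does a surrounding continuum move the count? At B3LYP-D3(BJ)/def2-SVP, in electronic energy, a conductor-like polarizable continuum model of acetonitrile in place of the gas phase moves the barrier, counted from the separated molecules, by 0.7 kcal/mol: the two values count as about the same; and at B3LYP-D3(BJ)/def2-SVP, in electronic energy, the SMD (solvation model based on density) continuum model of acetonitrile in place of the gas phase moves the barrier, counted from the separated molecules, by 0.6 kcal/mol: the two values count as about the same. With the second solvent, at B3LYP-D3(BJ)/def2-SVP, in electronic energy, a conductor-like polarizable continuum model of toluene in place of the gas phase moves the barrier, counted from the separated molecules, by 0.5 kcal/mol: the two values count as about the same; and at B3LYP-D3(BJ)/def2-SVP, in electronic energy, the SMD (solvation model based on density) continuum model of toluene in place of the gas phase moves the barrier, counted from the separated molecules, by 0.5 kcal/mol: the two values count as about the same.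

Where does the step lead? The step ends in a 2.5 kcal/mol reaction energy at B3LYP-D3(BJ)/def2-SVP in the gas phase, in electronic energy, between the minima at the two ends of the path. The path also has a -0.7 kcal/mol reaction energy at ωB97M-V/def2-TZVP//B3LYP-D3(BJ)/def2-SVP in the gas phase, in electronic energy, between the minima at the two ends of the path.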